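The reactant `CC[C:7]#[N+:6][N-:3][C:2](=[O:8])c1ccccc1` carries an ethyl group on C7 and a phenyl group on C2. C7 is triply bonded to N6, which bears a formal positive charge. N6 is joined to N3, which bears a formal negative charge, and N3 is joined to the carbonyl carbon C2, whose oxygen is O8. The reaction as drawn is `CC[C:7]#[N+:6][N-:3][C:2](c1ccccc1)=[O:8]>>CC[c:7]1[n:6][n:3][c:2](-c2ccccc2)[o:8]1`. As drawn, from left to right, this step is a ring closure of an N-acyl nitrile imine to a 1,3,4-oxadiazole. C7-O8 forms in this step, C7-N6 drops from a triple to a double bond, C2-O8 drops to a single bond and N3-C2 gains double-bond character. The new heterocycle in `CCc1nnc(-c2ccccc2)o1` is a five-membered ring.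

How high is the barrier to this step? What number does it take when the kind of energy changes, when the level of theory changes, and when a continuum solvent enters?

Throughout, energies are given in electronic energy at ωB97M-V/def2-TZVP//B3LYP-D3(BJ)/def2-SVP in the gas phase, unless something else is named, and a barrier is counted from the minimum at the reactant end of the path. The calculation finds for the step a barrier of 4.6 kcal/mol in electronic energy above the minimum at the reactant end of the path at ωB97M-V/def2-TZVP//B3LYP-D3(BJ)/def2-SVP in the gas phase. Zero-point energy comes next, and with it the step has a barrier of 4.1 kcal/mol in electronic energy with zero-point energy above the minimum at the reactant end of the path at ωB97M-V/def2-TZVP//B3LYP-D3(BJ)/def2-SVP in the gas phase. The enthalpy of activation is the enthalpy difference between the saddle point and the reactant minimum, with zero-point and thermal contributions added to the electronic energy. For this quantity the step has a barrier of 3.5 kcal/mol in enthalpy above the minimum at the reactant end of the path at ωB97M-V/def2-TZVP//B3LYP-D3(BJ)/def2-SVP in the gas phase. The harmonic treatment of free energy yields a barrier of 5.8 kcal/mol in free energy (harmonic, 1 atm) above the minimum at the reactant end of the path at ωB97M-V/def2-TZVP//B3LYP-D3(BJ)/def2-SVP in the gas phase. A change of standard state gives a barrier of 5.8 kcal/mol in free energy (harmonic, 1 M) above the minimum at the reactant end of the path at ωB97M-V/def2-TZVP//B3LYP-D3(BJ)/def2-SVP in the gas phase. The treatment of low modes yields a barrier of 5.1 kcal/mol in free energy (low modes after Grimme, 1 atm) above the minimum at the reactant end of the path at ωB97M-V/def2-TZVP//B3LYP-D3(BJ)/def2-SVP in the gas phase. With the change of standard state, this treatment gives a barrier of 5.1 kcal/mol in free energy (low modes after Grimme, 1 M) above the minimum at the reactant end of the path at ωB97M-V/def2-TZVP//B3LYP-D3(BJ)/def2-SVP in the gas phase.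

The geometries now stay fixed while the level of theory changes, and the barrier in electronic energy above the minimum at the reactant end of the path in the gas phase, always with the saddle point and the minima on both sides as optimised at B3LYP-D3(BJ)/def2-SVP, comes to 6.2 kcal/mol at B3LYP-D3(BJ)/def2-SVP, 4.5 kcal/mol at B3LYP-D3(BJ)/6-31G(d), 6.6 kcal/mol at PBE0-D3(BJ)/def2-SVP, 6.3 kcal/mol at ωB97X-D/def2-TZVP and 4.6 kcal/mol at ωB97M-V/def2-TZVP. Set against the geometry's own level, going from B3LYP-D3(BJ)/def2-SVP to B3LYP-D3(BJ)/6-31G(d)//B3LYP-D3(BJ)/def2-SVP, in electronic energy in the gas phase, lowers the barrier, counted from the minimum at the reactant end of the path, by 1.7 kcal/mol. In the same comparison, going from B3LYP-D3(BJ)/def2-SVP to PBE0-D3(BJ)/def2-SVP//B3LYP-D3(BJ)/def2-SVP, in electronic energy in the gas phase, moves the barrier, counted from the minimum at the reactant end of the path, by 0.4 kcal/mol, which counts as about the same. The remaining comparison is this: going from B3LYP-D3(BJ)/def2-SVP to ωB97X-D/def2-TZVP//B3LYP-D3(BJ)/def2-SVP, in electronic energy in the gas phase, moves the barrier, counted from the minimum at the reactant end of the path, by 0.1 kcal/mol, which counts as about the same.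

Continuum solvents come last. For the first polar medium, going from the gas phase to a conductor-like polarizable continuum model of acetonitrile at B3LYP-D3(BJ)/def2-SVP, in electronic energy, raises the barrier, counted from the minimum at the reactant end of the path, by 1.4 kcal/mol. With the second model of that medium, going from the gas phase to the SMD (solvation model based on density) continuum model of acetonitrile at B3LYP-D3(BJ)/def2-SVP, in electronic energy, raises the barrier, counted from the minimum at the reactant end of the path, by 1.5 kcal/mol. For the aromatic medium, going from the gas phase to a conductor-like polarizable continuum model of toluene at B3LYP-D3(BJ)/def2-SVP, in electronic energy, moves the barrier, counted from the minimum at the reactant end of the path, by 0.7 kcal/mol, which counts as about the same. With the second model of that medium, going from the gas phase to the SMD (solvation model based on density) continuum model of toluene at B3LYP-D3(BJ)/def2-SVP, in electronic energy, raises the barrier, counted from the minimum at the reactant end of the path, by 1.3 kcal/mol.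

The step has a reaction energy of -32.1 kcal/mol in electronic energy between the minima at the two ends of the path at B3LYP-D3(BJ)/def2-SVP in the gas phase. The step also has a reaction energy of -39.9 kcal/mol in electronic energy between the minima at the two ends of the path at ωB97M-V/def2-TZVP//B3LYP-D3(BJ)/def2-SVP in the gas phase.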